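How high is the barrier for turning the aryl ring on this bicyclic core? Time to look at the drawing: `[c:2]1([CH3:4])ccc[cH:1][c:6]1-[c:7]1[c:5]2[cH:3]c(-c3n[nH]cc3)ccc2[nH]c([n:8]1)=O`. Structures and energies rest on a neural network potential named OrbMol v2. Here is what I read off it. The core is a benzene ring fused to a six-membered ring, and that second ring holds a carbonyl carbon, a nitrogen bearing hydrogen, N8 and C7. The benzene half of the core carries a pyrazole ring, attached through one of its carbons. C7 carries a pendant benzene ring through C6-C7. No bond forms or breaks here, and the same drawing serves for start and end. Only the pendant ring turns, about C6-C7. The step is a biaryl-type turn through the plane. next to the axis, C2 bears a methyl group, C1 bears a hydrogen, C5 belongs to a fused ring and N8 is bare. Three hydrogens are worth tracking: H3 sits on the core carbon bonded to C5, H1 sits on C1, and H4 is one of the methyl hydrogens. In the flat form C2 lines up with N8, and C1 with C5.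

The drawing leaves several things open. How far out of the plane of the core does the ring sit at each stage? Which atoms come nearest each other as the ring goes through? Does the angle at C7 open up, and does the axis bond stretch? And how do the two ends compare in energy?

Take the shape first, point by point. In the starting form the twist about C6-C7 is about 60°, at the top of the barrier 17°, in the final form about 60°. At the top of the barrier the torsion C2-C6-C7-C5 comes to 160°. Where C2 passes N8, the nearest approach is H4···N8 at 2.44 Å. At the top of the barrier, where C1 meets C5, H1···H3 is down to 1.67 Å. At the top of the barrier the angle C6-C7-C5 comes to 126°; it is 119° in the starting form and 120° in the final form. C6-C7 passes from 1.49 Å through 1.50 Å at the top of the barrier to 1.49 Å. The potential was fitted to ωB97M-V/def2-TZVPD. On to the energies. The measure is gas-phase electronic energy, from the starting minimum. Getting the ring through costs a 12.8 kcal/mol barrier. The barrier is that of one initial conformer. The end lies at 0.0 kcal/mol against the start, which counts as level. The passage with C2 facing C5 was not computed.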